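Which groups sit on and next to the reacting atoms can be read off the reaction as drawn: `C/[N+:5]([CH2-:9])=[CH:4]/[C:6](C)=O.NC(=O)[CH:3]=[CH2:8]>>C[N:5]1[CH2:9][C@@H:3](C(N)=O)[CH2:8][C@H:4]1[C:6](C)=O`. As drawn, from left to right, this step is a 1,3-dipolar cycloaddition of an azomethine ylide to an alkene.

What does the ylide carry? Its nitrogen, N5, bears a methyl group and a formal positive charge, and it is bonded to both C9 and C4. C9 is a methylene end with a formal negative charge, joined to N5 by a single bond as drawn. C4 is a methine carbon, double-bonded to N5, and it bears the acetyl group through C6, the carbonyl carbon of that group. One carbon end of the ylide thus bears two hydrogens and nothing else, and the other bears one hydrogen and a ketone carbonyl.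

What does the alkene carry? C3 and C8 are joined by its double bond. C3 bears one hydrogen and the primary amide group. C8 is a terminal methylene carbon with two hydrogens.

Which bonds change? Two new carbon-carbon bonds form. C4-C8 joins the acetyl-bearing carbon of the ylide to the methylene end of the alkene. C9-C3 joins the methylene end of the ylide to the amide-bearing carbon of the alkene. C8-C3 drops to a single bond.

What is new in the product? It is a saturated ring of five atoms, a pyrrolidine made up of N5, C9, C3, C8 and C4. N5 is now an uncharged amine nitrogen with its methyl group and single bonds to all three of its carbons. C4 bears the acetyl group and C3 the primary amide group, and both are stereocentres as drawn.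

Both barriers are electronic energies in the gas phase, counted from the complex of the two partners, on geometries from B3LYP-D3(BJ)/def2-SVP. The path computed for this step runs through the exo saddle point. The two molecules first bind to a complex that lies 4.8 kcal/mol below them at B3LYP/def2-SVP; from the separated molecules the saddle point stands at 4.5 kcal/mol: the barriers here count from the complex, where the climb starts. Keep basis-set superposition in mind: with a double-zeta basis, partners that sit close use each other's basis functions, so the complex and the saddle point both come out a few kcal/mol too low relative to the separated molecules.

From B3LYP/def2-SVP to B3LYP-D3(BJ)/def2-SVP this step's barrier goes from 9.3 kcal/mol to 6.4 kcal/mol: by -2.9 kcal/mol. For that change the class's median is -2.1 kcal/mol over 308 steps computed alike; eight of ten lie between -3.2 kcal/mol and -1.3 kcal/mol; this step lies inside that span. A next step of this class computed alike: its barrier at B3LYP/def2-SVP plus the class's median, give or take 1.1 kcal/mol, is what to expect at B3LYP-D3(BJ)/def2-SVP: it held in eight of ten or more of these steps. For this step too the sum came within the allowance: 7.2 kcal/mol, 0.8 kcal/mol from its barrier at B3LYP-D3(BJ)/def2-SVP; with nothing added the two barriers lie 2.9 kcal/mol apart; this step is one of the 308 steps counted.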